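Question: which bonds change when `CC(N)=O` and `CC(=O)C(C)C` combine to `CC(=O)OC(C)(N)C(C)C`, what does the saddle point look like, and how high is the barrier?

The labelled reaction is `C[C:9](N)=[O:2].C[C:7](=O)[CH:8](C)C>>C[C:9](N)([O:2][C:7](C)=O)[CH:8](C)C`. In the amide, C9 carries a methyl group, an amino group and the doubly bonded O2. In the ketone, C7 carries a methyl group, its own carbonyl oxygen and C8, and C8 bears one hydrogen and two methyl groups. In the product, C9 has four single bonds: to its methyl group, to the amino group, to O2 and to C8. Two bonds form, C8-C9 and C7-O2. One bond, C8-C7, breaks. C9-O2 drops to a single bond. The four reacting atoms make up a ring of four atoms at the transition state.

What would one expect from the structures alone? The forecaster reasoned that a strong carbon-carbon single bond would have to break in a four-membered arrangement with poor orbital overlap and with no catalyst to help, so it expected a very high barrier. It thought that the amino group should weaken C9 as an electrophile. It also argued that C8 and C9 both carry several groups, so the new C8-C9 contact should be long at the saddle point. The forecaster judged O2 a fairly good nucleophile and C7 a good electrophile, so C7-O2 should be close to its final length there and the further advanced of the two forming bonds.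

Bond orders (Wiberg, IAO basis) and IAO charges are ours, at B3LYP-D3(BJ)/def2-SVP on the geometries of the RGD1 data set. The saddle point and the energies are that set's own: electronic energies at B3LYP-D3/TZVP in the gas phase, each side as the set optimised it, each molecule on its own. The set assigned the saddle point to this reaction with a trained classifier, and it reports no path followed from it at a DFT level.

How long are the three forming and breaking bonds in the four-membered ring? The optimised saddle point has 2.49 Å for C8-C9 and 1.53 Å for C7-O2 and 2.20 Å for C8-C7 at the transition state. For the carbon-carbon contact, the forecast of 2.25 Å for C8-C9 was 0.24 Å too short. The forecast of 1.52 Å for C7-O2 was 0.01 Å too short, which counts as a hit.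

How far has each bond come? In bond-order terms, C8-C9 has made 26% of its change in bond order, and C7-O2 has made 63% of its change in bond order. For the breaking bond, C8-C7 has made 64% of its change in bond order. On the two forming bonds set side by side: the blind forecast that C7-O2 would be further along than C8-C9 at the transition state holds: at the transition state, C8-C9 is less advanced than C7-O2. On average the three forming and breaking bonds stand at 51% of their change in bond order at the transition state, and this is a central transition state.

How high is the saddle point? The calculation gives a barrier of 71.3 kcal/mol above the separate reactants. As to this height, the blind forecast of 88.0 kcal/mol for the barrier was 16.7 kcal/mol too high. The comparison of the two sides comes out as a reaction energy of -5.0 kcal/mol. For the way back there is a reverse barrier of 76.3 kcal/mol above the product.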